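I start with the bonds, and I read them off this drawing: `FC(F)(F)[C:5](=[CH2:9])[N-:6][N+:2]#[C:3]c1ccncc1>>FC(F)(F)[C:5]1=[N:6][N:2]=[C:3](c2ccncc2)[CH2:9]1`. C3-C9 forms; that is the one new bond. No bond breaks outright. C5-C9 drops to a single bond. N6-C5 rises to a double bond. C3-N2 is drawn triple on the left and double on the right. The reactant carries a negative charge on N6 and a positive charge on N2, and the product carries neither. C3 holds the pyridine ring, C5 holds the trifluoromethyl group, and C9 is the methylene end. C3 and C9 are the two ends that meet, so the chain C3, N2, N6, C5, C9 closes into a ring of five atoms. The step drawn here, read from left to right, is a 1,5-electrocyclisation of an N-vinyl nitrile imine.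

Now the energy. One saddle point lies between these two structures, and I want its height. How high is it? From which point do I count? Does the figure move when I change the method? What does a solvent do to it? I fix the frame now. The setting, unless another is named: electronic energy, ωB97M-V/def2-TZVP//B3LYP-D3(BJ)/def2-SVP, the gas phase, with a barrier measured from the reactant at its lowest located minimum.

This step has a barrier that comes to 15.9 kcal/mol above the reactant at its lowest located minimum, in electronic energy at ωB97M-V/def2-TZVP//B3LYP-D3(BJ)/def2-SVP in the gas phase. I move my starting point to the minimum at the reactant end of the path. The step then has a barrier that comes to 16.3 kcal/mol above the minimum at the reactant end of the path, in electronic energy at ωB97M-V/def2-TZVP//B3LYP-D3(BJ)/def2-SVP in the gas phase.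

Next I leave the geometries alone and change the energy method. With the saddle point and the minima on both sides kept as optimised at B3LYP-D3(BJ)/def2-SVP, the barrier in electronic energy above the reactant at its lowest located minimum in the gas phase comes to 20.7 kcal/mol at B3LYP-D3(BJ)/def2-SVP, 19.0 kcal/mol at B3LYP-D3(BJ)/def2-TZVP, 20.2 kcal/mol at M06-2X/6-31G(d) and 15.9 kcal/mol at ωB97M-V/def2-TZVP. I set the alternatives against the geometry's own method, one at a time. In electronic energy in the gas phase, the change from B3LYP-D3(BJ)/def2-SVP to B3LYP-D3(BJ)/def2-TZVP//B3LYP-D3(BJ)/def2-SVP lowers the barrier, counted from the reactant at its lowest located minimum, by 1.7 kcal/mol. I take the remaining alternative in the same way. In electronic energy in the gas phase, the change from B3LYP-D3(BJ)/def2-SVP to M06-2X/6-31G(d)//B3LYP-D3(BJ)/def2-SVP moves the barrier, counted from the reactant at its lowest located minimum, by 0.5 kcal/mol: the two values count as about the same.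

The solvents come last, each in two continuum models. I begin with the first solvent. Going from the gas phase to a conductor-like polarizable continuum model of acetonitrile at B3LYP-D3(BJ)/def2-SVP, in electronic energy, lowers the barrier, counted from the reactant at its lowest located minimum, by 1.5 kcal/mol. I keep the solvent and switch the model. Going from the gas phase to the SMD (solvation model based on density) continuum model of acetonitrile at B3LYP-D3(BJ)/def2-SVP, in electronic energy, lowers the barrier, counted from the reactant at its lowest located minimum, by 1.3 kcal/mol. I turn to the second solvent. Going from the gas phase to a conductor-like polarizable continuum model of toluene at B3LYP-D3(BJ)/def2-SVP, in electronic energy, moves the barrier, counted from the reactant at its lowest located minimum, by 0.8 kcal/mol: the two values count as about the same. Again I switch the model. Going from the gas phase to the SMD (solvation model based on density) continuum model of toluene at B3LYP-D3(BJ)/def2-SVP, in electronic energy, moves the barrier, counted from the reactant at its lowest located minimum, by 0.1 kcal/mol: the two values count as about the same.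

Where does the step lead? The step shows a -47.9 kcal/mol reaction energy between the minima at the two ends of the path, in electronic energy at ωB97M-V/def2-TZVP//B3LYP-D3(BJ)/def2-SVP in the gas phase. It shows a -36.3 kcal/mol reaction energy between the minima at the two ends of the path, in electronic energy at B3LYP-D3(BJ)/def2-SVP in the gas phase.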